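`CC[N+:9](=[CH2:1])[O-:5].CO[CH:2]=[CH2:3]`

Good morning. You have two bonds to make today, C1-C2 and O5-C3, and they are made in this reaction: `CC[N+:9](=[CH2:1])[O-:5].CO[CH:2]=[CH2:3]>>CC[N:9]1[CH2:1][C@H:2](OC)[CH2:3][O:5]1`. As drawn, from left to right, this step is a 1,3-dipolar cycloaddition of a nitrone to an alkene. Nothing has to break outright. C1-N9 drops to a single bond, and C2-C3 drops to a single bond. N9-O5 is drawn as a single bond on both sides.

Take the partners one at a time. Here is the nitrone with its labels: `CC[N+:9](=[CH2:1])[O-:5]`. C1 is a methylene end, tied to N9 by a double bond. N9 carries the ethyl group and O5. It bears the formal plus charge, and O5 bears the formal minus charge. Now the alkene: `CO[CH:2]=[CH2:3]`. It carries no formal charge. C2 holds the methoxy group, and C3 is a methylene end.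

Follow the atoms round in the product, `CC[N:9]1[CH2:1][C@H:2](OC)[CH2:3][O:5]1`: N9, C1, C2, C3, O5, and back to N9. That is a ring of five atoms, with the ethyl group on N9 and the methoxy group on C2. C1 stands between N9 and C2, and C3 stands between C2 and O5. The formal charges on N9 and O5 are gone.

Those are the structures. Still open are where the transition state lies, how high it stands and how far the new bonds have come there. You need two conventions for the numbers. Here the level is B3LYP-D3(BJ)/def2-SVP in the gas phase, energies are told in electronic energy and a barrier is measured from the complex of the two partners, save where something else is named. Bond orders are Wiberg bond orders in the IAO basis.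

Look at C1-C2 and O5-C3 here. 2% into the stretch of the path in which the bonds change, the electronic energy at B3LYP-D3(BJ)/def2-SVP in the gas phase stands at 7.8 kcal/mol above the complex of the two partners; C1-C2 is 2.65 Å long (bond order 0.06), O5-C3 is 2.58 Å long (0.05).

Where does the transition state lie? The transition state comes at 50% of the stretch of the path in which the bonds change. How high does it stand? The calculation gives a barrier that comes to 20.2 kcal/mol in electronic energy above the complex of the two partners at B3LYP-D3(BJ)/def2-SVP in the gas phase. Right beside it stands a barrier that comes to 23.4 kcal/mol in electronic energy above the complex of the two partners at ωB97M-V/def2-TZVP//B3LYP-D3(BJ)/def2-SVP in the gas phase. How far have the forming bonds come there? Early or late is judged here by the bond orders: on average the two forming bonds have come 41% of their way at the transition state (early under 40%, late over 60%), which makes it central; the place on the way, in per cent of the stretch, is a second measure. The path has a single stage.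

Now look again at C1-C2 and O5-C3, on the other side of the transition state. 99% into the stretch of the path in which the bonds change, the electronic energy at B3LYP-D3(BJ)/def2-SVP in the gas phase stands at 11.4 kcal/mol below the complex of the two partners; C1-C2 is 1.57 Å long (bond order 0.94), O5-C3 is 1.58 Å long (0.88). At 99% of that stretch the path is not yet at its end: the energy there lies 9.1 kcal/mol above the minimum at the product end of the path. Across the whole path you have a reaction energy of -20.5 kcal/mol in electronic energy between the minima at the two ends of the path at B3LYP-D3(BJ)/def2-SVP in the gas phase.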